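`CO[C:9]([C:4](C)=[CH2:1])=[CH2:3].FC[CH:8]=[O:2]`

Every diene in this set carries a methyl group on C4 and one other group on C9, and those two carbons form the inner pair of the diene. The outer ends are bare methylene carbons. C1 sits next to the methyl-bearing C4, and C3 sits next to C9, which puts the changing group right beside one of the reacting ends. The aldehyde partner is the same in all four, with a fluoromethyl group on its carbonyl carbon C8.

The methoxy member, drawn out with its labels, is `CO[C:9]([C:4](C)=[CH2:1])=[CH2:3].FC[CH:8]=[O:2]>>CO[C:9]1=[C:4](C)[CH2:1][C@@H:8](CF)[O:2][CH2:3]1`. Two bonds form: C1-C8 and the carbon-oxygen bond C3-O2. At the transition state the reacting atoms make a ring of six atoms. C8-O2 drops to a single bond, C1-C4 and C9-C3 each drop to a single bond, and C4-C9 rises to a double bond. The product of this member is `COC1=C(C)C[C@@H](CF)OC1`, a six-membered ring holding one oxygen, and its carbon-carbon double bond carries both the methyl and the methoxy group.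

Only the group on C9 changes from member to member. In `[CH2:1]=[C:4](C)[C:9](=[CH2:3])OC` it is methoxy, bonded through oxygen. In `[CH2:1]=[C:4](C)[C:9](=[CH2:3])F` and `[CH2:1]=[C:4](C)[C:9](=[CH2:3])Cl` a single halogen atom sits on C9, fluorine in the first and chlorine in the second. In `[CH2:1]=[C:4](C)[C:9](=[CH2:3])C(=O)OC` the methoxycarbonyl group sits there, bonded through its carbonyl carbon. By the atom that touches C9, that makes three kinds: oxygen, halogen and carbon.

From the structures alone, one would expect the group on C9 to decide the order of the barriers. The forecaster reasoned that the fluoromethyl group would make the aldehyde the electron-poor partner. It reasoned that whatever fed electrons into the diene should lower the barrier and that whatever drained the diene should raise it. The forecaster judged that methoxy would be the strongest donor of the four and that this member should have the lowest barrier. The forecaster thought that both halogens would withdraw electrons. It argued that chlorine would withdraw less than fluorine and that the chloro member should sit below the fluoro member. The ester group should pull electrons out of the diene, and the forecaster expected that this member would have the highest barrier.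

Here the level is ωB97M-V/def2-TZVP//B3LYP-D3(BJ)/def2-SVP in the gas phase, energies are told in electronic energy and a barrier is measured from the separated molecules, save where something else is named. Now the four barriers. The blind forecast that the barriers would rise in the order the methoxy member, the chloro member, the fluoro member and the methoxycarbonyl member does not hold: in rising order of the barrier in electronic energy above the separated molecules at ωB97M-V/def2-TZVP//B3LYP-D3(BJ)/def2-SVP in the gas phase: the methoxycarbonyl member, 16.7 kcal/mol; the chloro member, 21.1 kcal/mol; the fluoro member, 23.9 kcal/mol, and the methoxy member, 24.2 kcal/mol, about the same. The four span a range of 7.5 kcal/mol between the lowest and the highest value of the barrier in electronic energy above the separated molecules at ωB97M-V/def2-TZVP//B3LYP-D3(BJ)/def2-SVP in the gas phase in the series. Beside it stands a range of 6.9 kcal/mol between the lowest and the highest value of the barrier in electronic energy above the separated molecules at B3LYP-D3(BJ)/def2-SVP in the gas phase in the series.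

A chemist looks next at the whole reaction, from the separate molecules to the ring. In rising order of the reaction energy in electronic energy between the separate, relaxed molecules of the two sides at ωB97M-V/def2-TZVP//B3LYP-D3(BJ)/def2-SVP in the gas phase: the methoxycarbonyl member, -34.5 kcal/mol; the chloro member, -32.2 kcal/mol; the fluoro member, -29.1 kcal/mol; the methoxy member, -25.6 kcal/mol. Does the reaction energy go along with the barrier here?

Among the four members, in every pair that differs in both, the lower barrier in electronic energy above the separated molecules at ωB97M-V/def2-TZVP//B3LYP-D3(BJ)/def2-SVP in the gas phase goes with the lower reaction energy between the separate, relaxed molecules of the two sides.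

Now the new carbon-carbon bond at the transition state. In rising order of the length of C1-C8 at the transition state: the methoxy member, 1.91 Å; the fluoro member, 1.97 Å; the chloro member, 2.01 Å; the methoxycarbonyl member, 2.08 Å. Does the C1-C8 distance go along with the barrier?

Among the four members, in every pair that differs in both, the lower barrier in electronic energy above the separated molecules at ωB97M-V/def2-TZVP//B3LYP-D3(BJ)/def2-SVP in the gas phase goes with the longer C1-C8 distance at the transition state.

Now the other new bond, C3-O2. In rising order of the length of C3-O2 at the transition state: the methoxycarbonyl member, 2.04 Å; the chloro member, 2.08 Å; the fluoro member, 2.14 Å, and the methoxy member, 2.16 Å, about the same. Bond orders are Wiberg bond orders in the IAO basis and charges are IAO charges, at B3LYP-D3(BJ)/def2-SVP. Take the two new bonds within one structure at a time. C1-C8 is further along than C3-O2 at the transition state of the methoxy member, and C1-C8 is further along than C3-O2 at the transition state of the fluoro member. The place of each transition state along the path comes next. The transition state of the methoxy member is central, and the transition state of the fluoro member is central. The transition state of the chloro member is central, and the transition state of the methoxycarbonyl member is early.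

That leaves the charges, starting with the aldehyde oxygen. The calculation has -0.48 e on O2 at the transition state of the methoxy member and -0.47 e on O2 at the transition state of the fluoro member. For the other two it has -0.45 e on O2 at the transition state of the chloro member and -0.44 e on O2 at the transition state of the methoxycarbonyl member. Then the carbon at the other end of that new bond, C3. In rising order of the charge on C3 at the transition state: the methoxy member, -0.22 e; the fluoro member, -0.19 e; the chloro member, -0.15 e; the methoxycarbonyl member, -0.11 e. Does the charge on C3 go along with the barrier?

Among the four members, in every pair that differs in both, the lower barrier in electronic energy above the separated molecules at ωB97M-V/def2-TZVP//B3LYP-D3(BJ)/def2-SVP in the gas phase goes with the less negative charge on C3 at the transition state.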